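What happens to the bonds in this step, and what barrier does it have in two kinds of calculation on one set of geometries? The groups on and next to the reacting atoms can be read off the reaction as drawn, `O=C1CCC[CH:1]=[C:4]1Cl.C[C:3](=[O:9])[O:6][OH:10]>>O=C1CCC[C@H:1]2[C@:4]1(Cl)[O:10]2.C[C:3]([OH:9])=[O:6]`. The step drawn here, read from left to right, is an epoxidation of an alkene by a peracid (the Prilezhaev reaction).

C4 carries the chlorine and is bonded to the carbonyl carbon of the ring ketone. C1 carries one hydrogen and is bonded to a ring methylene group. The double bond between these two atoms is the alkene of the step. The ketone's ring has six carbon atoms, three of them methylene carbons. The second molecule is peracetic acid. Its C3 carries a methyl group and the doubly bonded O9, and it is singly bonded to O6. O6 is singly bonded to O10, and O10 bears H10.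

O10 is the atom that passes to the alkene: the C1-O10 and C4-O10 bonds form, and C1-C4 drops to a single bond. O10 parts from both of its old neighbours, as the O10-O6 bond breaks and the O10-H10 bond breaks. In the same step, H10 passes to O9, where the H10-O9 bond forms. C3-O9 drops to a single bond, and O6-C3 rises to a double bond. The bonds of the chlorine and of the ring ketone's carbonyl group stay as drawn.

New in the products are the epoxide ring of C1, C4 and O10, with the chlorine on C4 and the hydrogen on C1, and acetic acid, with its hydroxyl group at O9 and its carbonyl oxygen at O6.

On geometries from B3LYP-D3(BJ)/def2-SVP throughout: electronic energies in the gas phase, with barriers from the separated molecules. Between B3LYP-D3(BJ)/def2-SVP and ωB97M-V/def2-TZVP this step's barrier moves by +13.4 kcal/mol: from 14.5 kcal/mol to 27.9 kcal/mol. The 149 steps of its class computed alike show +12.4 kcal/mol in the median for that change, eight of ten between +10.9 kcal/mol and +13.4 kcal/mol: this step lies at the upper edge of that span. In eight of ten or more of these steps the class's median, added to the barrier at B3LYP-D3(BJ)/def2-SVP, gave the barrier at ωB97M-V/def2-TZVP to within 1.5 kcal/mol: on a next step of the class computed alike allow for that much. On this step itself 14.5 kcal/mol with the median added gives 26.9 kcal/mol, 1.0 kcal/mol from the 27.9 kcal/mol at ωB97M-V/def2-TZVP: within that allowance.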